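Note to self on this one step. The forecaster saw the structures, the bonds that change, the level, the medium and what was asked, and it saw no number of the calculation. The reaction as it had it: `COc1[c:1]([Cl:2])nc(nc1N1CCN(C)CC1)NC.c1(F)cc[c:3]([O-:7])cc1>>N(C)c1nc(c([c:1]([O:7][c:3]2ccc(F)cc2)n1)OC)N1CCN(CC1)C.[Cl-:2]`. The drawing shows an attack by an anionic nucleophile on a halogen-bearing aromatic carbon.

The substrate is a six-membered ring with two ring nitrogens, and around it sit a methylamino group, a methylpiperazinyl group, a methoxy group and a chlorine. Cl2 sits on C1, and C1 stands between a ring nitrogen and the carbon with the methoxy group. In the product O7 is bonded to C1, and Cl2 has left as chloride. So C1-O7 forms and C1-Cl2 breaks.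

The forecaster reasoned that the two ring nitrogens would make C1 electrophilic. It thought that the methylamino group and the piperazinyl nitrogen would push electron density into the ring and oppose any build-up of negative charge. The forecaster argued that the anion would cling to hydrogens of the substrate, and that this contact would have to be partly given up to reach C1. The forecaster concluded that the deactivated ring and the lost contact should both push the barrier up. For the transition state it expected the carbon-oxygen bond to be well formed but clearly stretched. The forecaster reasoned that the poor ring acceptor would force chloride loss to begin as the oxygen arrived, so the carbon-chlorine bond should be moderately lengthened.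

Now the calculation. The energies and coordinates come from OrbMol v2, which is a neural network potential. The measure is gas-phase electronic energy, from the two partners' complex, save where noted.

The climb comes out as a barrier of 16.1 kcal/mol, and the blind guess of 23.0 kcal/mol for the barrier ended up 6.9 kcal/mol too high. For the whole step the computation returns a -15.5 kcal/mol reaction energy between the two end minima, the products lying together as one complex. The path started from one initial conformer.

On to the bonds. GFN2-xTB gave charges and Wiberg bond orders. The two drawn bonds carry a bond order of 0.43 for C1-O7 at the saddle and a bond order of 0.89 for C1-Cl2. The phenoxide's ring-to-oxygen bond shows a bond order of 1.22 for C3-O7. Charge goes with this picture too: the 4-fluorophenoxide has given up charge at the saddle point, and the substrate has taken up charge at the transition state.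

Now the lengths, new bond first. The optimised structures give C1-O7 of length 1.39 Å in the path's last minimum. Next to it comes C1-O7 at 1.83 Å at the saddle, and the guess of 1.85 Å for C1-O7 turned out 0.02 Å too long.

On the chlorine side the computation gives C1-Cl2 of length 1.75 Å at the start of the path. Beside it stands C1-Cl2 at 1.79 Å at the saddle point, and the guess of 2.15 Å for C1-Cl2 came out 0.36 Å too long. The potential approximates ωB97M-V/def2-TZVPD. To agree with DFT on steps of this kind, the energy of the saddle point was lowered by three tenths of a kcal/mol.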